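`C[C@@:5]12CC[C@@H:4]([CH:2]=[N:1]1)[N:6]=[N:9]2>>C[C:5]1=[N:1][CH:2]=[CH:4]CC1.[N:6]#[N:9]`

`CCS[C@H]1C[C@@H:4]2[CH:2]=[N:1][C@@:5]1(C)[N:9]=[N:6]2>>CCS[C@H]1C[CH:4]=[CH:2][N:1]=[C:5]1C.[N:6]#[N:9]`

Each of the two reactions drawn here, read from left to right, is a retro-Diels-Alder loss of dinitrogen from the bridged adduct of an azine and an alkene or allene.

Same in both: the core. The reactant is a bridged bicycle with C5 and C4 as bridgeheads, joined by three bridges of two atoms each: C2 and N1, double-bonded to each other; N9 and N6, also double-bonded; and a saturated two-carbon chain. C5 carries a methyl group and C4 a hydrogen, in the hydrogen member and the ethylthio member alike. Two bonds break, C5-N9 and N6-C4, and the drawing shows no new connection between atoms. The bonds that stay get rewritten: C5-N1 rises to a double bond, C4-C2 rises to a double bond, C2-N1 drops to a single bond, and N9-N6 rises to a triple bond.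

The one change is on the chain carbon bonded to C5. In the hydrogen member it is a plain methylene; in the ethylthio member an ethylthio group replaces one of its hydrogens. So the group sits next to C5, an atom that loses a bond, on a carbon that keeps all its own bonds.

Products: dinitrogen from N6 and N9, plus a six-membered ring of C5, N1, C2, C4 and the two chain carbons, with the methyl group still on C5 and, in the ethylthio member, the ethylthio group still next to it.

The zero of both barriers is the reactant at its lowest located minimum; each structure is optimised at B3LYP-D3(BJ)/def2-SVP, and the harmonic frequencies are computed on it at the same level; the level and the medium stay the same throughout: B3LYP-D3(BJ)/def2-SVP, in the gas phase; two barriers that lie 1.0 kcal/mol or less apart count as too close to call; the zero-point-corrected energy is the electronic energy plus the zero-point energy of the harmonic vibrations.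

In electronic energy the barrier is 7.1 kcal/mol for the hydrogen member and 8.6 kcal/mol for the ethylthio member: the two lie 1.5 kcal/mol apart, and the hydrogen member has the lower barrier.

The hydrogen member comes to a barrier of 5.3 kcal/mol in the zero-point-corrected energy, the ethylthio member to one of 6.5 kcal/mol; the hydrogen member's is the lower by 1.2 kcal/mol.

The hydrogen member's barrier moves by -1.8 kcal/mol from electronic energy to the zero-point-corrected energy, the ethylthio member's by -2.1 kcal/mol; with its sign, as the ethylthio member's barrier less the hydrogen member's, the gap reads +1.5 kcal/mol and then +1.2 kcal/mol: a move of 0.3 kcal/mol.

Among 416 counted pairs that 385 reactions of the class form, the same change of the kind of energy moves a barrier by 1.9 kcal/mol in the median and a pair's gap by 0.1 kcal/mol, sizes without sign; eight of ten gaps move by 0.1 kcal/mol or less; of the 71 pairs whose gap is called in electronic energy, the order in the zero-point-corrected energy is the same in 59, the reverse in none and too close to call in 12; this pair is among those counted.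

Should a further pair of this class come up, the estimate of the gap in the zero-point-corrected energy is the gap in electronic energy, to within 0.1 kcal/mol in eight cases of ten; a single barrier is another matter: its median move, 1.9 kcal/mol, is at least twice the gap's, 0.1 kcal/mol; what is counted is what the change of the kind of energy does to a pair's gap, not the error of the harmonic treatment.

This pair's own move of the gap, 0.3 kcal/mol, lies beyond the 0.1 kcal/mol that covers eight cases of ten; the pair's order holds: the hydrogen member has the lower barrier in electronic energy and in the zero-point-corrected energy.

How often such an estimate holds was counted on some computed cases of the class; for further cases it may hold less often.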